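`CC(C)[C:3]1=[CH:6][C:2](=[O:10])[C:7](=[O:9])[O:5]1>>CC(C)[C:3]([CH:6]=[C:2]=[O:10])=[O:5].[C-:7]#[O+:9]`

`FC(F)[C:3]1=[CH:6][C:2](=[O:10])[C:7](=[O:9])[O:5]1>>FC(F)[C:3]([CH:6]=[C:2]=[O:10])=[O:5].[C-:7]#[O+:9]`

Taken from left to right as drawn, the one reaction is a loss of carbon monoxide from a furan-2,3-dione to an alpha-oxoketene and so is the other.

Constant across the isopropyl member and the difluoromethyl member: the left-hand side is a single molecule, a five-membered ring with two adjacent carbonyl groups and one ring double bond, and the right-hand side is two molecules, an open-chain alpha-oxoketene and carbon monoxide. Ring atoms in sequence: O5, C3, C6, C2, C7, closing on O5. C2 bears O10 and C7 bears O9, each as a carbonyl oxygen.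

Two bonds are gone on the right: O5-C7 breaks and C7-C2 breaks. C7 and O9 stand alone there as carbon monoxide, with C7-O9 drawn triple where the left-hand side has it double. No pair of atoms unconnected on the left is bonded on the right. In the open chain, O5-C3 rises to a double bond, C2-C6 rises to a double bond, and C6-C3 drops to a single bond.

The one group changed is the one on C3: isopropyl in the isopropyl member, difluoromethyl in the difluoromethyl member. On both sides it sits directly on C3, an atom whose bonds to O5 and C6 change. C3 is next to O5, one end of the broken O5-C7.

A difference of 1.0 kcal/mol or less is too close to call; above that, the lower reaction energy is the more negative or less positive one; for both members the reaction energy is taken between the separate, relaxed molecules of the two sides, right-hand side less left-hand side; what is compared throughout is the reaction energy at B3LYP-D3(BJ)/def2-SVP in the gas phase; neither kind of energy has structures of its own: structures and harmonic frequencies are those of B3LYP-D3(BJ)/def2-SVP; free energy is meant at 298.15 K, with each molecule as an ideal gas at 1 atm; both reactions split one molecule into two; the entropy gained with the new free motion enters only the free energy, with a minus sign. In electronic energy, 21.6 kcal/mol is computed as the reaction energy of the isopropyl member, 16.5 kcal/mol as that of the difluoromethyl member; the two differ by 5.1 kcal/mol, with the difluoromethyl member the lower. In free energy the reaction energy of the isopropyl member is 5.3 kcal/mol and that of the difluoromethyl member 0.8 kcal/mol; the difluoromethyl member's reaction energy is the lower of the two, by 4.5 kcal/mol. The difluoromethyl member's reaction energy less the isopropyl member's equals the energy of an exchange on paper, in which the difluoromethyl member's reaction runs forwards and the isopropyl member's backwards. The isopropyl member's reaction energy shifts by -16.3 kcal/mol between electronic energy and free energy; the difluoromethyl member's shifts by -15.7 kcal/mol; the difference was -5.1 kcal/mol and becomes -4.5 kcal/mol: a change of 0.6 kcal/mol. The count for this class covers 341 pairs built from 235 reactions: the median sizes are 15.7 kcal/mol for the shift of a reaction energy and 0.3 kcal/mol for the change of a difference; in eight pairs out of ten the change stays at 0.6 kcal/mol or less; a lower member is named in electronic energy in 196 pairs; in free energy that member stays lower in 188, gives way in none, and the call is too close in 8; this pair is part of that count. For a pair of the class that was not counted, take the difference in free energy to be its value in electronic energy: within 0.6 kcal/mol of that value eight times out of ten; in 188 of the 196 ranked pairs the lower member stays the same; one reaction energy alone shifts by 15.7 kcal/mol in the median, at least double the 0.3 kcal/mol of a difference; what is measured is the change of the kind of energy, not the error of the harmonic treatment. Held against that rule, this pair's difference changes by 0.6 kcal/mol, within the rule's 0.6 kcal/mol; the ranking is the same both times: the difluoromethyl member lies lower in electronic energy and in free energy.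

How often such an estimate holds was counted on some computed cases of the class; for further cases it may hold less often.

With the geometries unchanged, a better level, ωB97M-V/def2-TZVP, gives electronic reaction energies of +15.0 kcal/mol for the isopropyl member and +9.9 kcal/mol for the difluoromethyl member. In free energy that makes -5.8 kcal/mol for the difluoromethyl member, which is downhill, not uphill.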